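How high is the barrier for this step, `CC1(O[C@H]2[C@@H](O1)O[C@H]([C@@H]([N:3](Cc1ccc(cc1)OC)CCC[CH2:8][Br:9])CC(=O)N)[C@@H]2OC)C>>O1[C@@H]2[C@@H](OC)[C@H](O[C@@H]2OC1(C)C)[C@@H]([N+:3]1(Cc2ccc(cc2)OC)CCC[CH2:8]1)CC(N)=O.[Br-:9]`, and how long are N3-C8 and C8-Br9 at its transition state?

The forecaster thought of the charges at once: two neutral groups would become a separated cation and anion. With nothing to shield those charges, the step should be costly.

As drawn, the step is a cyclisation in which an amine drives out bromide from its own chain.

Let us read the drawing patiently. N3 bears a four-carbon chain that ends at C8, and C8 carries Br9. N3-C8 forms and C8-Br9 breaks. The drawn product holds a five-membered ring.

The forecaster then weighed what should ease the step. It judged the amine fairly electron-rich and expected that to help. An open primary carbon and a good leaving group should help too. It expected the tether to spare an entropy penalty, since only a few rotors would freeze. The forecaster reasoned that the amide hydrogens could reach the departing bromide and that this contact should steady the charges. The forecaster argued that the large polarisable molecule should help as well.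

Other things should push the other way. The forecaster reasoned that the two substituents on N3 would cost something at the forming quaternary centre. The forecaster mistakenly held that a five-membered closure could hardly reach a collinear attack, and so expected the overlap to suffer; in fact, with the leaving group outside the forming ring, such a closure readily comes close to collinear. Balancing these, the forecaster expected a barrier below that of an untethered amine and alkyl bromide.

For the geometry, the forecaster pictured the carbon-bromine bond stretched from its normal length. It assumed that contacts to bromide would let the leaving group depart readily. It expected N3-C8 to remain somewhat longer than a finished ammonium bond, since the groups on N3 and the supposed ring constraint would keep it from being shorter.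

Now let us turn to the calculation.

The origin of both energies and geometries is OrbMol v2, which is a neural network potential. Numbers mean gas-phase free energy (298 K, 1 atm, Grimme's treatment of low modes), counted from the path's first minimum, except where stated.

Take the energy of the whole step: the two sides differ by a reaction energy of -4.7 kcal/mol between the path's two minima, with the products together as an ion pair. For the height of the step, the calculation finds a 25.1 kcal/mol barrier. The blind guess of 22.0 kcal/mol for the barrier came out 3.1 kcal/mol too low. The barrier belongs to one starting conformer.

Next comes the geometry. The bond orders are Wiberg's, taken from GFN2-xTB. In those terms the two changing bonds show N3-C8 with a bond order of 0.30 at the saddle and C8-Br9 with a bond order of 0.57.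

Look at the bond that forms. The optimised structures give N3-C8 measuring 1.52 Å at the path's product end and an N3-C8 distance of 2.11 Å in the transition state. The forecast of 2.10 Å for N3-C8 was 0.01 Å too short.

Last, look at the bond that breaks. Its computed values are a C8-Br9 distance of 1.96 Å at the reactant end of the path and a C8-Br9 distance of 2.46 Å in the transition structure. The guess of 2.60 Å for C8-Br9 came out 0.14 Å too long. The potential approximates ωB97M-V with def2-TZVPD.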